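`Clc1ccc([N:6]=[N+:5]=[N-:2])cc1.C1CC1[C:4]#[CH:9]`

Five atoms make up the ring in which the bonds change: N6, N5 and N2 of the azide chain, and C4 and C9 of the alkyne. The reaction as drawn is `Clc1ccc([N:6]=[N+:5]=[N-:2])cc1.C1CC1[C:4]#[CH:9]>>Clc1ccc(-[n:6]2[n:5][n:2][cH:9][c:4]2C2CC2)cc1`.

On the left stand two partners. In `[N-:2]=[N+:5]=[N:6]c1ccc(Cl)cc1` the chain of N6, N5 and N2 is bonded through N6 to a benzene ring, and that benzene ring carries a chlorine atom opposite N6. N5 bears the formal positive charge and N2 the formal negative one. In `[CH:9]#[C:4]C1CC1` C4 and C9 are joined by a triple bond; C4 carries a cyclopropyl ring and C9 carries a hydrogen atom.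

As drawn, from left to right, this step is a 1,3-dipolar cycloaddition of an azide to an alkyne.

Reading the two sides against each other gives the bonds to follow. Two bonds form: N6-C4 and N2-C9. On the right, the chlorophenyl group is still bonded to N6, and the cyclopropyl ring is still bonded to C4, which is now bonded to N6 as well. C9 keeps its hydrogen atom and is now bonded to N2. N6-N5, N5-N2 and C4-C9 are drawn as members of the new ring.

From here on the calculation speaks. The level is B3LYP-D3(BJ)/def2-SVP in the gas phase, the energies are given in electronic energy and a barrier is counted from the complex of the two partners, unless something else is named. Charges are IAO charges and bond orders are Wiberg bond orders in the IAO basis. The path runs in one stage.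

How far apart do N6 and C4, and N2 and C9, stand on the path? At 24% of the stretch of the path in which the bonds change, the electronic energy at B3LYP-D3(BJ)/def2-SVP in the gas phase is 19.9 kcal/mol above the complex of the two partners, with N6-C4 at 2.34 Å (bond order 0.19), N2-C9 at 2.13 Å (0.29).

Where, on the way to N6-C4 and N2-C9, does the transition state lie? The transition state lies at 28% of the stretch of the path in which the bonds change.

How far have N6-C4 and N2-C9 come there? The two forming bonds have made 22% of their change in bond order at the transition state, on average: by that measure (under 40% early, over 60% late) it is early; where it lies on the way, in per cent of the stretch, is another measure.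

How high do N6, N5, N2, C4 and C9 stand at the transition state? The climb to that ring comes out as a barrier of 20.1 kcal/mol in electronic energy above the complex of the two partners at B3LYP-D3(BJ)/def2-SVP in the gas phase. Beside it, for the same N6, N5, N2, C4 and C9, stands a barrier of 24.8 kcal/mol in electronic energy above the complex of the two partners at ωB97M-V/def2-TZVP//B3LYP-D3(BJ)/def2-SVP in the gas phase.

What do N6-C4 and N2-C9 look like beyond the transition state? At 51% of the stretch of the path in which the bonds change, the electronic energy at B3LYP-D3(BJ)/def2-SVP in the gas phase is 10.3 kcal/mol above the complex of the two partners, with N6-C4 at 2.10 Å (bond order 0.49), N2-C9 at 1.75 Å (0.76).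

The point at 51% of that stretch is not the path's end: its energy stands 73.9 kcal/mol above the minimum at the product end of the path. The step has a reaction energy that comes to -63.6 kcal/mol in electronic energy between the minima at the two ends of the path at B3LYP-D3(BJ)/def2-SVP in the gas phase.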